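`[H]/N=[CH:9]/[O:8][CH:2](C)[OH:7]`

A ring of four reacting atoms at the saddle point, C2, O8, C9 and O7, holds every bond that changes in this step: `[H]/N=[CH:9]/[O:8][CH:2](C)[OH:7]>>C[CH:2]=[O:8].[H]/N=[CH:9]/[OH:7]`. Sorted by what happens to the bonds, this step stands with steps that start from one molecule, from two public data sets, recomputed at one level, in which likewise a carbon-oxygen bond forms, two carbon-oxygen bonds break and a carbon-oxygen single bond becomes a double bond. The sorting looks at the changing bonds and at which of them share an atom, at nothing beyond in the molecule; the members hold up to 10 non-hydrogen atoms. The reactant `[H]/N=[CH:9]/[O:8][CH:2](C)[OH:7]` is one neutral, open-chain molecule with no formal charge drawn on any atom. C2 is a saturated carbon bearing four different substituents: a methyl group, a hydrogen, the hydroxyl oxygen O7 and the bridging oxygen O8. O7 carries a hydrogen, and O8 has C2 and C9 as its two neighbours. C9 bears a hydrogen and a double bond to a nitrogen, which carries a hydrogen of its own. Between these atoms C9-O7 forms, while C9-O8 and C2-O7 break. C2-O8 rises to a double bond. Of the two products, `C[CH:2]=[O:8]` is acetaldehyde, with O8 as its carbonyl oxygen on C2, and `[H]/N=[CH:9]/[OH:7]` carries the hydroxyl group of O7 on C9, beside the carbon-nitrogen double bond. The two barriers are taken from the minimum at the reactant end of the path; one level serves throughout, B3LYP-D3(BJ)/def2-SVP in the gas phase, for geometries and harmonic frequencies too; in this class one molecule passes through the saddle point. No vibration is ever at rest; what all of them keep at absolute zero is the zero-point energy, and its change enters the barrier. With zero-point energy the barrier of this step reads 66.8 kcal/mol, in electronic energy 69.9 kcal/mol: they differ by the correction, -3.1 kcal/mol. In the 110 steps counted for this class the median correction is -2.7 kcal/mol, four in five from -3.4 kcal/mol to -1.6 kcal/mol; this step's correction lies inside that range. For a further step of the class: its electronic barrier less 2.7 kcal/mol, margin 1.1 kcal/mol: enough in at least four of five counted steps. Tried on this step: 69.9 kcal/mol with 2.7 kcal/mol taken off comes to 67.2 kcal/mol; the calculation gives 66.8 kcal/mol: 0.4 kcal/mol off, inside the margin.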